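This case begins with what a forecaster had in hand and what it lacked. It could see the drawn structures of two molecules, the list of bonds that change, and the level and medium of the calculation, but it could see no number from that calculation: no energy, no length, no charge. The reaction as drawn is `O=C[C:7]#[N+:8][S-:2].CC[C:1]#[C:6]C(=O)OC>>CC[c:1]1[c:7](C=O)[n:8][s:2][c:6]1C(=O)OC`. The step drawn here, read from left to right, is a 1,3-dipolar cycloaddition of a nitrile sulfide to an alkyne. Partner A is `O=C[C:7]#[N+:8][S-:2]`, which bears S2, C7 and N8, and partner B is `CC[C:1]#[C:6]C(=O)OC`, which bears C1 and C6.

In partner A a chain of three atoms runs from S2 through N8 to C7, and C7 also carries the formyl group. In partner B the triple bond joins C1, which carries the ethyl group, to C6, which carries the ester group. Two bonds form, C7-C1 and S2-C6. The product holds a five-membered ring with the ethyl, formyl and ester groups on its carbons.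

The forecaster reasoned that the formyl group would make C7 the more electrophilic end of partner A. It reasoned that the ester group on C6 would polarise the triple bond and leave C1 as the electron-poor terminus. To the forecaster the pairing of C7 with C1 joined two electrophilic carbons and was a poorer electronic match than the opposite orientation. It expected a somewhat higher barrier for that reason, but it thought the step should still be feasible. The forecaster thought bonds to so large and diffuse an atom as sulfur should be long at any transition state. It expected the carbon-carbon bond to be the more advanced of the two forming bonds and the sulfur-carbon bond to be clearly longer. The forecaster concluded that a strongly exothermic step of this kind should have a central transition state.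

The calculation locates a saddle point between the two ends of the path, with a single imaginary frequency of 256i cm-1. Along the path the bonds change in one stage. The lengths of the two forming bonds come next, beginning with the one between the carbons. The optimised structures have C7-C1 measuring 1.44 Å at the product end of the path and C7-C1 measuring 2.49 Å at the transition state. The forecast of 2.20 Å for C7-C1 is 0.29 Å shorter than the calculated value. For the bond to sulfur, the same two points of the path show S2-C6 measuring 1.74 Å at the product end of the path and S2-C6 measuring 2.68 Å at the transition state. The forecast of 2.55 Å for S2-C6 is 0.13 Å shorter than the calculated value and counts as a hit.

Bond orders offer a second measure of progress along the path. Charges are IAO charges and bond orders are Wiberg bond orders in the IAO basis, at B3LYP-D3(BJ)/def2-SVP. The calculation reports C7-C1 with a bond order of 0.17 at the transition state and S2-C6 with a bond order of 0.18. The bonds within the partners appear as C7-N8 with a bond order of 2.12 and C1-C6 with a bond order of 2.54. C7-C1 has made 14% of its change in bond order, and S2-C6 has made 16% of its change in bond order. The two forming bonds have made 15% of their change in bond order on average. As to the position of the transition state on the path, the blind forecast that the transition state would be central does not hold: the transition state is early. S2-C6 and C7-C1 are about equally far along at the transition state. Of the stretching of the two forming bonds in the imaginary mode, C7-C1 makes up 74%, and of the stretching of the two forming bonds in the imaginary mode, S2-C6 makes up 26%.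

Charges at the reacting atoms add a further view. S2 carries -0.03 e on S2 at the reactant end of the path and 0.19 e on S2 at the transition state. C7 carries 0.08 e on C7 at the reactant end of the path and 0.02 e on C7 at the transition state. Counted over each molecule, partner A has given up 0.05 e of charge at the transition state, and partner B has taken up 0.05 e of charge at the transition state.

The energetic account remains. Unless something else is named, an energy here is an electronic energy at ωB97M-V/def2-TZVP on geometries from B3LYP-D3(BJ)/def2-SVP in the gas phase, and a barrier is counted from the complex of the two partners. Among the frontier orbitals, the gap from the HOMO of partner B to the LUMO of partner A at B3LYP-D3(BJ)/def2-SVP, 4.2 eV, is smaller than the gap from the HOMO of partner A to the LUMO of partner B at B3LYP-D3(BJ)/def2-SVP, 5.8 eV. Reaching the shape of the transition state has its price in each partner: the electronic distortion energy of partner B at B3LYP-D3(BJ)/def2-SVP in the gas phase, 8.6 kcal/mol, is smaller than that of partner A, 10.2 kcal/mol. The 10.2 kcal/mol of electronic energy to distort partner A, the 8.6 kcal/mol of electronic energy to distort partner B and the electronic interaction energy of -15.3 kcal/mol between them add up to the barrier of 3.5 kcal/mol in electronic energy above the separated molecules at B3LYP-D3(BJ)/def2-SVP in the gas phase. For the step as a whole the calculation finds a -86.8 kcal/mol reaction energy in electronic energy between the minima at the two ends of the path at ωB97M-V/def2-TZVP//B3LYP-D3(BJ)/def2-SVP in the gas phase. That leaves the climb itself, for which the computed value is a 17.3 kcal/mol barrier in electronic energy above the complex of the two partners at ωB97M-V/def2-TZVP//B3LYP-D3(BJ)/def2-SVP in the gas phase. The blind forecast of 16.0 kcal/mol for the barrier in electronic energy above the complex of the two partners at ωB97M-V/def2-TZVP//B3LYP-D3(BJ)/def2-SVP in the gas phase lies 1.3 kcal/mol under the calculated value and counts as a hit.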